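How high is the barrier for a trimethylsilyl group to pass from nitrogen to oxygen on a four-membered ring, and what does one difluoromethyl group on that ring do to it? The hydrogen member runs `C[Si:8](C)(C)[N:5]1CC[C:7]1=[O:3]>>C[Si:8](C)(C)[O:3][C:7]1=[N:5]CC1`, and the difluoromethyl member runs `C[Si:8](C)(C)[N:5]1C[C@H](C(F)F)[C:7]1=[O:3]>>C[Si:8](C)(C)[O:3][C:7]1=[N:5]C[C@@H]1C(F)F`. Each reactant has a four-membered ring made of the nitrogen, a methylene carbon, a second ring carbon and the carbonyl carbon. The one change stands on that second ring carbon: a hydrogen in one member, a difluoromethyl group in the other. In both members Si8-O3 forms and Si8-N5 breaks; N5-C7 rises to a double bond and C7-O3 drops to a single bond. The substituted carbon is bonded directly to C7, so the group stands next to a reacting atom, and none of that carbon's own bonds changes. Does a group in this position alter the barrier? Does it alter how the silicon stands between N5 and O3 at the transition state? Does it alter where the step ends?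

Energies come first. Barriers are counted from the reactant at its lowest located minimum; unless something else is named they are given in electronic energy, in the gas phase, at ωB97M-V/def2-TZVP//B3LYP-D3(BJ)/def2-SVP. Going through the pair, from the hydrogen member to the difluoromethyl member the barrier in electronic energy above the reactant at its lowest located minimum at ωB97M-V/def2-TZVP//B3LYP-D3(BJ)/def2-SVP in the gas phase goes up by 1.2 kcal/mol, from 34.9 kcal/mol to 36.1 kcal/mol.

Now the transition states. The charges are IAO charges and the bond orders are of Wiberg's kind, in the IAO basis, at B3LYP-D3(BJ)/def2-SVP. The new bond sits on O3 and the old one on N5, and both of these atoms are bonded to C7. How far has each silicon bond come? In the calculation, at the transition state of the hydrogen member, Si8-O3 and Si8-N5 are about equally far along. With the group in place, Si8-O3 and Si8-N5 are about equally far along at the transition state of the difluoromethyl member. Where on the path does this point lie? Here the transition state is central in both members. And the bond progress and charges of the reacting atoms, member against member? Side by side, the two members are about the same in the share of its change in bond order that Si8-O3 has made, the share of its change in bond order that Si8-N5 has made, the charge on Si8, the charge on N5 and the charge on O3, all at the transition state.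

Each product carries the silicon on O3 and a ring double bond between C7 and N5. For the end of the step, the reaction energy in electronic energy between the separate, relaxed molecules of the two sides at ωB97M-V/def2-TZVP//B3LYP-D3(BJ)/def2-SVP in the gas phase for the hydrogen member, 8.2 kcal/mol, and that for the difluoromethyl member, 8.5 kcal/mol, are about the same. The same two transition states give a second pair of barriers, and the barrier in electronic energy above the reactant at its lowest located minimum at B3LYP-D3(BJ)/def2-SVP in the gas phase for the hydrogen member, 38.8 kcal/mol, and that for the difluoromethyl member, 39.6 kcal/mol, are about the same.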